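A: Read the reactant `[H]/N=[C:7](\[CH2:9][CH:3]=O)[CH2:4]C` as drawn. C7 is the imine carbon. It carries the nitrogen, the ethyl group through C4, and the methylene C9. C9 in turn carries the aldehyde carbon C3.

B: And the products are `N=[C:7]=[CH2:9]` and `C[CH2:4][CH:3]=O`. Which bonds have to change?

A: C4-C3 forms. C9-C3 breaks, and C4-C7 breaks. In the drawn structures C9-C7 rises to a double bond. The four carbons C4, C7, C9 and C3 make up a ring of four atoms at the saddle point.

B: So the aldehyde carbon swaps one carbon partner for another. What would one expect from the structures alone?

A: A forecaster who saw only the structures reasoned that the migrating carbon would have to be partly bonded to two carbons at once while a strong single bond is cut. It reasoned that no lone pair and no hydrogen could soften the transfer, so the barrier should be very high, though short of simple homolysis.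

B: And the geometry?

A: The forecaster thought that a breaking single bond should be stretched substantially before the new partner takes over. It reasoned that a migrating alkyl carbon bonds late, so the forming bond should still be long. The forecaster concluded that the rupture at the aldehyde carbon would be further along than the new bond.

B: Then set the saddle point beside that. What are the distances in the four-membered ring?

A: The calculation gives C4-C3 at 1.95 Å and C9-C3 at 1.61 Å and C4-C7 at 2.38 Å at the transition state.

B: Take the forming bond by itself.

A: On C4-C3: the forecast of 2.25 Å for C4-C3 was 0.30 Å too long.

B: And the bond between the methylene and the aldehyde carbon?

A: On C9-C3: the forecast of 2.05 Å for C9-C3 was 0.44 Å too long.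

B: Distances are one measure. How far has each bond changed in bond order? Say what that means here.

A: A word on the scheme: the charges are IAO charges and the bond orders are of Wiberg's kind, in the IAO basis, at B3LYP-D3(BJ)/def2-SVP on the data set's geometries. On the forming bond, C4-C3 has made 53% of its change in bond order at the transition state. On the two breaking bonds, C9-C3 has made 19% of its change in bond order, and C4-C7 has made 78% of its change in bond order.

B: So the two breaking bonds differ. How do their bond orders compare?

A: Between them, at the transition state, C4-C7 is further along than C9-C3, and the bond order of C9-C3 at the transition state, 0.80, is larger than that of C4-C7, 0.22.

B: And the pair that the forecaster compared?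

A: On those two bonds: the blind forecast that C9-C3 would be further along than C4-C3 at the transition state does not hold: at the transition state, C9-C3 is less advanced than C4-C3.

B: What of the bond that becomes cumulated in the product?

A: The calculation gives a C9-C7 bond order of 1.14 at the transition state.

B: Where do the charges sit on the ethyl carbon and the imine carbon?

A: The saddle point shows a charge of -0.37 e on C4 and a charge of 0.33 e on C7.

B: How even is the whole change, and where does the saddle point stand between the two sides?

A: The calculation gives a synchronicity of 0.69 at the transition state. On the average, the three forming and breaking bonds have made 50% of their change in bond order on average at the transition state, and the saddle point is central.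

B: Now the energies. State the convention.

A: For what comes next: unless something else is named, an energy here is an electronic energy at B3LYP-D3/TZVP in the gas phase, and a barrier is counted from the reactant as the data set optimised it on its own. Bond orders and charges are ours, at B3LYP-D3(BJ)/def2-SVP on the geometries of the RGD1 data set; the energies are that set's own, at B3LYP-D3/TZVP; the set assigned the saddle point to this reaction with a trained classifier, and it reports no path followed from it at a DFT level.

B: How high is the barrier?

A: The calculation gives a barrier of 88.0 kcal/mol in electronic energy at B3LYP-D3/TZVP in the gas phase (above the reactant as the data set optimised it on its own).

B: Against the forecast?

A: On the barrier: the blind forecast of 60.0 kcal/mol for the barrier in electronic energy at B3LYP-D3/TZVP in the gas phase (above the reactant as the data set optimised it on its own) was 28.0 kcal/mol too low.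

B: How do the two sides compare?

A: The calculation gives a reaction energy in electronic energy at B3LYP-D3/TZVP in the gas phase (between the molecules of the two sides, each as the data set optimised it on its own) that comes to 26.6 kcal/mol.

B: And the way back?

A: For the back reaction the calculation gives a reverse barrier of 61.4 kcal/mol in electronic energy at B3LYP-D3/TZVP in the gas phase (above the separate products, each as the data set optimised it on its own).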